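What could the forecaster see? It had the structures, the bonds that change, the level, the medium and the question. What it could not see was any number of the calculation. I start from the same place.

The step as drawn: `c1(C(=O)OC)[n:1][cH:3][c:8](-c2ccc(S(C)(=O)=O)cc2)n1-c1ccc(F)cc1.[CH3:4]>>C(C1=[N:1][C@@H:3]([CH3:4])[C:8](N1c1ccc(cc1)F)c1ccc(cc1)S(=O)(=O)C)(OC)=O`. The change drawn is an attack of a small carbon radical at a carbon of a five-membered aromatic ring.

I read the atoms one at a time. C4 is the methyl carbon. C3 carries the ring hydrogen and sits between N1 and C8. C8 bears the aryl ring with the sulfonyl group. It also bears the ring nitrogen that carries the fluorophenyl ring. N1 is joined to the carbon with the ester group.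

Now the change. C3-C4 forms. In the product, C3-C8 and N1-C3 are drawn as single bonds. N1 is drawn doubly bonded to the ester-bearing carbon, and the radical centre is C8. That settles the drawing.

Next comes the forecaster's reasoning, step by step. The forecaster reasoned that the new bond would cost the ring its aromatic stabilisation. It expected that cost to push the barrier up. It argued that this ring was less aromatic than benzene. It thought C3-C8 had considerable double-bond character. It judged the product radical to be very well stabilised. The forecaster reasoned that the aryl ring on C8 would spread the spin and that the ring nitrogen on C8 would donate its lone pair. It expected a small polar benefit from the mildly nucleophilic methyl radical. It expected the barrier to lie below that of methyl addition to benzene and above that of addition to a simple styrene. It concluded that the transition state would come early, with the forming bond long.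

Now I need energies. For these, gas-phase electronic energy is meant, measured from the separated molecules. A neural network potential named OrbMol v2 produced the energies and structures.

The height comes first. The calculation gives an 8.3 kcal/mol barrier. The blind forecast of 6.5 kcal/mol for the barrier was 1.8 kcal/mol too low. The path was followed from one initial conformer.

I commit to that and take the whole step. It comes to a -21.6 kcal/mol reaction energy, between the isolated, relaxed molecules of both sides.

Then the geometry, beginning with the two ring bonds. The computed structures have C3-C8 of length 1.37 Å at the reactant end and N1-C3 at 1.36 Å at the reactant end of the path. Beside these I set C3-C8 at 1.40 Å in the transition state and N1-C3 at 1.38 Å in the transition structure. Then come C3-C8 at 1.51 Å in the path's last minimum and N1-C3 at 1.47 Å in the path's last minimum.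

One bond remains, the new one. The calculation shows C3-C4 measuring 1.53 Å at the end of the path. Against that stands C3-C4 at 2.16 Å at the saddle. The forecast of 2.30 Å for C3-C4 ended up 0.14 Å too long. The potential mimics ωB97M-V with def2-TZVPD. The energy of the separated reactants was raised by four tenths of a kcal/mol, to match DFT on similar steps.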